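Student: Which bonds have to be made and broken in `COC(=O)[N-:5][N+:8](C)=[CH2:9].CO[CH:7]=[CH2:4]>>COC(=O)[N:5]1[N:8](C)[CH2:9][C@@H:7](OC)[CH2:4]1`, and how high is the barrier of this step?

Tutor: Two bonds have to be made, C9-C7 and N5-C4. As drawn, from left to right, this step is a 1,3-dipolar cycloaddition of an azomethine imine to an alkene. No bond breaks outright: C9-N8 drops to a single bond, and C7-C4 drops to a single bond. Now take the molecules atom by atom. In `[CH2:9]=[N+:8](C)[N-:5]C(=O)OC`, N8 carries the formal positive charge, a methyl group and the double bond to the methylene carbon C9, and it is bonded to N5. N5 carries the formal negative charge and a methoxycarbonyl group. In `[CH2:4]=[CH:7]OC`, C7 carries a methoxy group and one hydrogen, and it is double-bonded to the methylene end C4. In `COC(=O)[N:5]1[CH2:4][C@H:7](OC)[CH2:9][N:8]1C`, the atoms N5, N8, C9, C7 and C4 make up a five-membered ring, and neither nitrogen carries a formal charge. C7 is a stereocentre there, bonded to C9, C4, the methoxy oxygen and one hydrogen. Nothing was optimised in a solvent model: the gas-phase geometries are kept, and the energy in such a model is computed on them as they are; every barrier here is an electronic energy at B3LYP-D3(BJ)/def2-SVP; barriers are heights above the separated molecules. From the gas phase to a conductor-like polarizable continuum model of toluene this step's barrier goes from 6.1 kcal/mol to 8.1 kcal/mol; the shift with the change of medium is +2.0 kcal/mol. With 222 steps of this class counted, the same change of medium shifts the barrier by +1.6 kcal/mol in the median, and by +0.8 kcal/mol to +2.6 kcal/mol in eight of ten; this step is one of the counted; it lies within that span. As for a further step of this class, the barrier in the gas phase plus 1.6 kcal/mol serves as the estimate of the one in the conductor-like model of toluene, in most cases within 1.0 kcal/mol (so far does the span reach from its median); the margin takes up the spread of the shift: how near a continuum model comes to a real solvent is another matter; the margin of this class is larger than half of its median shift (1.0 kcal/mol against 1.6 kcal/mol): in eight of ten counted steps the barrier shifts the same way, by +0.8 kcal/mol at one end and +2.6 kcal/mol at the other. Worked through for this step, 6.1 kcal/mol plus 1.6 kcal/mol equals 7.7 kcal/mol; computed in the conductor-like model of toluene, the barrier is 8.1 kcal/mol, and that leaves 0.4 kcal/mol, inside the margin; had nothing been added, 2.0 kcal/mol would lie between the two.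

How often such an estimate holds was counted on some computed cases of the class; for further cases it may hold less often.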